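We put the reaction on the board as drawn: `CS[C:6](=[S:4])[O:1][CH2:9][CH:2](C)C>>CS[C:6]([SH:4])=[O:1].C[C:2](C)=[CH2:9]`. Which atom of the dithiocarbonate group changes its charge most on the way to the transition state, the thiocarbonyl sulfur or the ester oxygen?

The reactant `CS[C:6](=[S:4])[O:1][CH2:9][CH:2](C)C` is an isobutyl ester of a dithiocarbonate that also carries a methylthio group; the products are `CS[C:6]([SH:4])=[O:1]` and the alkene `C[C:2](C)=[CH2:9]`. H2-S4 forms, H2-C2 breaks and C9-O1 breaks, and the reacting atoms form a ring of six atoms at the transition state. For the alkene and its sulfur-bearing partner, the product end of the path is one complex in which the product molecules lie side by side.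

Atom by atom, the IAO charge, at B3LYP-D3(BJ)/def2-SVP, in e at the reactant end of the path, then at the transition state, then at the product end: H2 0.13, 0.17, 0.11; C2 -0.09, -0.10, 0.05; C9 -0.04, -0.06, -0.33; O1 -0.30, -0.42, -0.41; C6 0.00, 0.08, 0.13; S4 -0.19, -0.19, -0.01.

O1 is the oxygen that links the thiocarbonyl carbon C6 to the methylene carbon C9 of the isobutyl group, and among the named atoms O1 has become more negative by 0.12 e on the way to the transition state, more than any other. The larger part of the shift in charge on the named atoms takes place after the transition state.

Once more in the order reactant end of the path, transition state, product end, the bonds that change have these Wiberg orders (IAO basis, at B3LYP-D3(BJ)/def2-SVP): H2-S4 0.00, 0.30, 0.93; H2-C2 0.92, 0.58, 0.01; C9-O1 0.90, 0.35, 0.00; C2-C9 0.99, 1.29, 1.88; O1-C6 1.14, 1.50, 1.78; C6-S4 1.62, 1.31, 1.06.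

C9-O1 is the bond from the methylene carbon to the ester oxygen, and H2-S4 joins the hydrogen of the tertiary carbon C2 to the thiocarbonyl sulfur; in the calculation, of the bonds that form or break, C9-O1, which breaks, has come furthest at the transition state, 61% of its change in bond order, and H2-S4, which forms, least, 32%. The transition state has a single imaginary frequency of 428i cm-1; of the stretching of the three forming and breaking bonds in that mode H2-S4 makes up the largest share, 37%. The Wiberg orders of an atom's own changing bonds, summed at the reactant end of the path, then at the transition state, then at the product end: O1 (C9-O1 and O1-C6): 2.04, 1.85, 1.78, with a value at the transition state that is neither its lowest nor its highest by as much as 0.10.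

For this loss of the alkene from the isobutyl ester we find a barrier in electronic energy above the reactant at its lowest located minimum at M06-2X/def2-TZVP//B3LYP-D3(BJ)/def2-SVP in the gas phase that comes to 46.7 kcal/mol.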